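`COC(=O)[C:1]1=[C:8](c2cccc(C#N)c2)[C@H:4]2O[C@@H:3]1[CH:5]=[CH:2]2`

Two bonds have to break in this step, C4-C2 and C3-C5, and the drawing marks none that forms. Here is the step with its labels: `COC(=O)[C:1]1=[C:8](c2cccc(C#N)c2)[C@H:4]2O[C@@H:3]1[CH:5]=[CH:2]2>>COC(=O)[c:1]1[c:8](-c2cccc(C#N)c2)[cH:4]o[cH:3]1.[CH:2]#[CH:5]`. The step drawn here, read from left to right, is a retro-Diels-Alder loss of an alkyne from a 7-oxanorbornadiene to a furan.

Take a moment with the left-hand side. The reactant is bicyclic, with an oxygen atom bridging a six-membered carbon ring. Now follow the atoms round. C1 carries the ester group, C8 carries the cyanophenyl ring, and you see a double bond between those two carbons. C3 and C4 are the two bridgeheads: each holds the oxygen and one hydrogen. C3 is bonded to C1 and C5, while C4 is bonded to C8 and C2. C5 and C2 share the other ring double bond, and each of those carbons holds one hydrogen.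

Now compare the right-hand side. Cut C4-C2 and C3-C5 and you are left with two fragments: C5 and C2 leave as the alkyne, and the oxygen stays with C3, C4, C1 and C8 in the furan. In that furan as drawn, C4-C8 and C1-C3 gain double-bond character and C8-C1 drops to a single bond. C5-C2 rises to a triple bond.

Now to the path. For everything that comes next, unless something else is named, an energy here is an electronic energy at B3LYP-D3(BJ)/def2-SVP in the gas phase, and a barrier is counted from the minimum at the reactant end of the path. Also, the bond orders are of Wiberg's kind, in the IAO basis.

Walk along the path from the reactant end, and keep your eye on C4-C2 and C3-C5. In the calculation, at 23% of the stretch of the path in which the bonds change the electronic energy at B3LYP-D3(BJ)/def2-SVP in the gas phase is 23.0 kcal/mol above the minimum at the reactant end of the path, with C4-C2 at 1.94 Å (bond order 0.72), C3-C5 at 1.78 Å (0.80).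

Where does the transition state lie on this stretch? The transition state lies at 52% of the stretch of the path in which the bonds change. What do you find at C4-C2 and C3-C5 there? At 52% of the stretch of the path in which the bonds change the electronic energy at B3LYP-D3(BJ)/def2-SVP in the gas phase is 37.4 kcal/mol above the minimum at the reactant end of the path, with C4-C2 at 2.23 Å (bond order 0.36), C3-C5 at 2.08 Å (0.42).

How high is the barrier? The calculation finds a barrier in electronic energy above the minimum at the reactant end of the path at B3LYP-D3(BJ)/def2-SVP in the gas phase that comes to 37.4 kcal/mol. Beside it stands a barrier in electronic energy above the minimum at the reactant end of the path at ωB97M-V/def2-TZVP//B3LYP-D3(BJ)/def2-SVP in the gas phase that comes to 41.2 kcal/mol.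

How would you class that position? Judged by how far the bond changes have come, the transition state is central. The path has a single stage.

Now move on along the path and look again at C4-C2 and C3-C5. On the computed path, at 95% of the stretch of the path in which the bonds change the electronic energy at B3LYP-D3(BJ)/def2-SVP in the gas phase is 22.7 kcal/mol above the minimum at the reactant end of the path, with C4-C2 at 2.62 Å (bond order 0.05), C3-C5 at 2.54 Å (0.06). At 95% of that stretch the path is not yet at its end: the energy there lies 11.7 kcal/mol above the minimum at the product end of the path. In the calculation, the step has a reaction energy of 11.0 kcal/mol in electronic energy between the minima at the two ends of the path at B3LYP-D3(BJ)/def2-SVP in the gas phase.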